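Question: for the addition of `C=[O+][O-]` to `O=C1CCCC=C1Cl`, how high is the barrier, and how does the answer depend on the kind of energy in which it is quoted?

Start from the structures as drawn. In `[CH2:3]=[O+:2][O-:7]` the methylene carbon C3 is double-bonded to the positively charged O2, which carries the negatively charged O7. In `O=C1CCC[CH:5]=[C:4]1Cl` C4 bears the chlorine and sits next to the ketone carbon, while C5 carries one hydrogen and continues into the ring methylenes. C3-C5 forms and O7-C4 forms, so a five-membered ring with two neighbouring oxygens is fused onto the six-membered carbocycle, giving `O=C1CCC[C@@H:5]2[CH2:3][O:2][O:7][C@:4]12Cl`. C3-O2 drops to a single bond, and C5-C4 drops to a single bond. The saddle point has the exo shape.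

The forecaster reasoned that the three-atom partner is very reactive and should add to plain alkenes over low barriers. It reasoned that the ketone and the chlorine would leave C3 and C5 electronically mismatched, and that the quaternary centre arising at C4 should cost something further. For the reaction energy the forecaster argued that two weak pi bonds would be exchanged for two sigma bonds from a high-energy starting partner. It expected the weak oxygen-oxygen bond of the new ring and the lost conjugation with the ketone to take a little back.

One convention comes before any energy: what follows is electronic energy at ωB97M-V/def2-TZVP on geometries from B3LYP-D3(BJ)/def2-SVP in the gas phase wherever nothing else is named, with each barrier counted from the separated molecules. For the saddle point the calculation finds a barrier in electronic energy above the separated molecules at ωB97M-V/def2-TZVP//B3LYP-D3(BJ)/def2-SVP in the gas phase that comes to -1.4 kcal/mol. On the height of this step, the blind forecast of 8.0 kcal/mol for the barrier in electronic energy above the separated molecules at ωB97M-V/def2-TZVP//B3LYP-D3(BJ)/def2-SVP in the gas phase came out 9.4 kcal/mol too high. The product side is described by a reaction energy in electronic energy between the separate, relaxed molecules of the two sides at ωB97M-V/def2-TZVP//B3LYP-D3(BJ)/def2-SVP in the gas phase that comes to -67.0 kcal/mol. The blind forecast of -48.0 kcal/mol for the reaction energy in electronic energy between the separate, relaxed molecules of the two sides at ωB97M-V/def2-TZVP//B3LYP-D3(BJ)/def2-SVP in the gas phase came out 19.0 kcal/mol too high.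

Now the kinds of energy, one after another. With the vibrational ground level included, going from electronic energy to electronic energy with zero-point energy at B3LYP-D3(BJ)/def2-SVP in the gas phase raises the barrier, counted from the separated molecules, by 1.6 kcal/mol. Next, going from electronic energy to enthalpy at B3LYP-D3(BJ)/def2-SVP in the gas phase moves the barrier, counted from the separated molecules, by 0.9 kcal/mol, which counts as about the same. For the harmonic free energy, going from electronic energy to free energy (harmonic, 1 atm) at B3LYP-D3(BJ)/def2-SVP in the gas phase raises the barrier, counted from the separated molecules, by 14.3 kcal/mol. The same saddle point then has a barrier in free energy (harmonic, 1 atm) above the separated molecules at ωB97M-V/def2-TZVP//B3LYP-D3(BJ)/def2-SVP in the gas phase that comes to 12.9 kcal/mol. Treating the low modes separately leaves a barrier in free energy (low modes after Grimme, 1 atm) above the separated molecules at ωB97M-V/def2-TZVP//B3LYP-D3(BJ)/def2-SVP in the gas phase that comes to 13.0 kcal/mol. The standard state of a free energy for dissolved species is a fixed reference concentration of one mole per litre in place of a reference pressure. At that standard state the optimised structures yield a barrier in free energy (low modes after Grimme, 1 M) above the separated molecules at ωB97M-V/def2-TZVP//B3LYP-D3(BJ)/def2-SVP in the gas phase that comes to 11.1 kcal/mol.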